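In `C/[N+:9]([O-:2])=[CH:3]/c1ccccc1Cl.FC(F)(F)[C:6]#[CH:4]>>C[N:9]1[O:2][C:6](C(F)(F)F)=[CH:4][C@H:3]1c1ccccc1Cl` the bonds to be made are C3-C4 and O2-C6. The step drawn here, read from left to right, is a 1,3-dipolar cycloaddition of a nitrone to an alkyne. The nitrone carries a formal positive charge on N9 and a formal negative charge on O2, which is bonded to N9 alone. N9 also bears a methyl group and is double-bonded to C3, and C3 bears one hydrogen and a phenyl ring with a chlorine on the ring carbon next to the point of attachment. The alkyne has a terminal carbon, C4, with one hydrogen, and an internal carbon, C6, with a trifluoromethyl group. C3 of the nitrone bonds to C4, the hydrogen-bearing end of the alkyne, and O2 bonds to C6, the end with the trifluoromethyl group. C3-N9 drops to a single bond. C4-C6, a triple bond in the alkyne, is a double bond in the product. The product has no formal charges, and its ring holds five atoms in the order N9, O2, C6, C4, C3. C3 is bonded there to N9, C4, one hydrogen and the chlorinated phenyl ring, and it is a stereocentre drawn with one configuration. At the saddle point the reacting atoms form a ring of five atoms. A barrier is counted from the separated molecules; every barrier here is an electronic energy at B3LYP-D3(BJ)/def2-SVP; a solvent model enters by single points alone, on the geometries optimised in the gas phase. From the gas phase to a conductor-like polarizable continuum model of acetonitrile this step's barrier goes from 6.1 kcal/mol to 8.2 kcal/mol: the change of medium shifts the barrier by +2.1 kcal/mol. Among the steps counted for the class, 473 in all, the same change of medium shifts the barrier by +3.8 kcal/mol in the median, and by +2.3 kcal/mol to +5.1 kcal/mol in eight of ten; this step, itself counted, lies below that span. If a further step of this class is in question, its barrier in the gas phase plus 3.8 kcal/mol stands for the one in the conductor-like model of acetonitrile; the margin on that is 1.5 kcal/mol, the span's greatest distance from the median; what the margin covers is the shift's spread among the counted steps, not a model's error. With this step's own numbers the rule reads 6.1 kcal/mol plus 3.8 kcal/mol, or 9.9 kcal/mol, beside 8.2 kcal/mol computed in the conductor-like model of acetonitrile, and that leaves 1.7 kcal/mol, outside the margin; with nothing added the gap would be 2.1 kcal/mol.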